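What can be trusted before any energy appears? The drawing can: `CO[C:8]#[CH:4].C[S:9][OH:2]>>CO[C:8](=[CH2:4])[S@@:9](C)=[O:2]`. A methoxy group sits on C8 of the alkyne, and C4 at the alkyne's end bears one hydrogen. In the partner, S9 carries a methyl group and O2, and O2 carries H2. The bonds C4-H2 and C8-S9 form, and O2-H2 breaks.

As drawn, from left to right, this step is a syn addition of a sulfenic acid to an alkyne over five centres, giving the vinyl sulfoxide.

What should such a step cost, judged from the drawing alone? One would expect the methoxy group to push electron density onto C4 and make it the natural landing site for the proton. The forecaster reasoned that the same group would stabilize the positive character developing at C8 as sulfur bonds there. The forecaster thought the alkyne would get no help from an acceptor, and it judged that this stabilization would compensate. The forecaster expected a weak oxygen-hydrogen bond and one alkyne pi bond to be repaid by new bonds to carbon and a strengthened sulfur-oxygen bond. It expected the conjugated product to add further stabilization.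

So how high is the barrier, and in what sense of the word? Barriers are counted from the separated molecules; unless something else is named they are given in electronic energy, in the gas phase, at ωB97M-V/def2-TZVP//B3LYP-D3(BJ)/def2-SVP. The calculation finds a barrier in electronic energy above the separated molecules at ωB97M-V/def2-TZVP//B3LYP-D3(BJ)/def2-SVP in the gas phase that comes to 8.4 kcal/mol. The blind forecast of 17.0 kcal/mol for the barrier in electronic energy above the separated molecules at ωB97M-V/def2-TZVP//B3LYP-D3(BJ)/def2-SVP in the gas phase lies 8.6 kcal/mol over the calculated value.

Is that the whole cost? Next comes a barrier in electronic energy with zero-point energy above the separated molecules at ωB97M-V/def2-TZVP//B3LYP-D3(BJ)/def2-SVP in the gas phase that comes to 7.2 kcal/mol. The thermal correction brings a barrier in enthalpy above the separated molecules at ωB97M-V/def2-TZVP//B3LYP-D3(BJ)/def2-SVP in the gas phase that comes to 6.4 kcal/mol. The step to free energy yields a barrier in free energy (harmonic, 1 atm) above the separated molecules at ωB97M-V/def2-TZVP//B3LYP-D3(BJ)/def2-SVP in the gas phase that comes to 19.1 kcal/mol.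

How much of that depends on the soft vibrations? The treatment of low modes after Grimme places the entropy of each vibration between that of a harmonic oscillator and that of a free rotor, nearer the rotor the softer the vibration, and it leaves zero-point energy and enthalpy harmonic. This treatment gives a barrier in free energy (low modes after Grimme, 1 atm) above the separated molecules at ωB97M-V/def2-TZVP//B3LYP-D3(BJ)/def2-SVP in the gas phase that comes to 19.4 kcal/mol.

The standard state is still open. Its change brings a barrier in free energy (harmonic, 1 M) above the separated molecules at ωB97M-V/def2-TZVP//B3LYP-D3(BJ)/def2-SVP in the gas phase that comes to 17.3 kcal/mol. With the low modes handled as above, the figure is a barrier in free energy (low modes after Grimme, 1 M) above the separated molecules at ωB97M-V/def2-TZVP//B3LYP-D3(BJ)/def2-SVP in the gas phase that comes to 17.6 kcal/mol.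

Does all this hang on the method? The same structures can be asked again: on the geometries optimised at B3LYP-D3(BJ)/def2-SVP, the saddle point's and those of the minima on both sides, the barrier in electronic energy above the separated molecules in the gas phase comes to 2.8 kcal/mol at B3LYP-D3(BJ)/def2-SVP, 4.6 kcal/mol at B3LYP-D3(BJ)/def2-TZVP, 7.9 kcal/mol at M06-2X/6-31G(d), 9.3 kcal/mol at M06-2X/def2-TZVP and 8.4 kcal/mol at ωB97M-V/def2-TZVP. One shift stays within the functional of the geometries: set against B3LYP-D3(BJ)/def2-SVP, B3LYP-D3(BJ)/def2-TZVP//B3LYP-D3(BJ)/def2-SVP raises the barrier, counted from the separated molecules, by 1.8 kcal/mol, both in electronic energy in the gas phase. Two others change the functional: set against B3LYP-D3(BJ)/def2-SVP, M06-2X/6-31G(d)//B3LYP-D3(BJ)/def2-SVP raises the barrier, counted from the separated molecules, by 5.1 kcal/mol, both in electronic energy in the gas phase, and set against B3LYP-D3(BJ)/def2-SVP, M06-2X/def2-TZVP//B3LYP-D3(BJ)/def2-SVP raises the barrier, counted from the separated molecules, by 6.5 kcal/mol, both in electronic energy in the gas phase.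

What remains to ask is what a surrounding medium does. Going from the gas phase to a conductor-like polarizable continuum model of toluene at B3LYP-D3(BJ)/def2-SVP, in electronic energy, raises the barrier, counted from the separated molecules, by 1.7 kcal/mol, and going from the gas phase to the SMD (solvation model based on density) continuum model of toluene at B3LYP-D3(BJ)/def2-SVP, in electronic energy, raises the barrier, counted from the separated molecules, by 1.2 kcal/mol. Then the other solvent. Going from the gas phase to a conductor-like polarizable continuum model of acetonitrile at B3LYP-D3(BJ)/def2-SVP, in electronic energy, raises the barrier, counted from the separated molecules, by 2.9 kcal/mol, and going from the gas phase to the SMD (solvation model based on density) continuum model of acetonitrile at B3LYP-D3(BJ)/def2-SVP, in electronic energy, raises the barrier, counted from the separated molecules, by 2.5 kcal/mol.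

Where does the step lead? The path ends with a reaction energy in electronic energy between the minima at the two ends of the path at B3LYP-D3(BJ)/def2-SVP in the gas phase that comes to -21.3 kcal/mol. Its minima also show a reaction energy in electronic energy between the minima at the two ends of the path at ωB97M-V/def2-TZVP//B3LYP-D3(BJ)/def2-SVP in the gas phase that comes to -29.9 kcal/mol. The separated molecules give a reaction energy in electronic energy between the separate, relaxed molecules of the two sides at ωB97M-V/def2-TZVP//B3LYP-D3(BJ)/def2-SVP in the gas phase that comes to -41.1 kcal/mol. The blind forecast of -36.0 kcal/mol for the reaction energy in electronic energy between the separate, relaxed molecules of the two sides at ωB97M-V/def2-TZVP//B3LYP-D3(BJ)/def2-SVP in the gas phase lies 5.1 kcal/mol over the calculated value.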